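Notes to self, drawing first: `C[N:3]1[C:6](=[O:9])[CH2:8][CH2:5]1>>[O+:9]#[C-:6].C/[N:3]=[CH:5]/[CH3:8]`. The reactant is a cyclic amide, and its ring has four atoms. N3 carries a methyl group. C6 is the carbonyl carbon, double-bonded to O9 and tied to N3 on one side and to C8 on the other. C8 is the ring methylene next to that carbonyl. C5 is the other ring methylene, bonded to N3 and bearing H5. On the right stand carbon monoxide, made of C6 and O9, and an imine. In the imine N3 keeps its methyl group, N3-C5 rises to a double bond, and C8 ends as a methyl group on C5. So H5 moves from C5 to C8: C8-H5 forms, while C8-C6, C5-H5 and N3-C6 break and C6-O9 rises to a triple bond.

From these structures the forecaster argued that so many changes at one saddle point would make a heavy demand. It expected a very high barrier. The forecaster expected the carbonyl fragment to begin leaving ahead of everything else. Stretching C8-C6 should place electron density on C8, and that density should then pull H5 off C5. The forecaster concluded that the hydrogen transfer would trail the carbon-carbon cleavage. The hydrogen shift would complete itself only past the saddle, so the forecaster pictured two stages through one transition state. The transition state should be central, with the heavy-atom bonds substantially broken and H5 midway.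

Now the path. Barriers are counted from the minimum at the reactant end of the path; unless something else is named they are given in electronic energy, in the gas phase, at B3LYP-D3(BJ)/def2-SVP. The charges are IAO charges and the bond orders are of Wiberg's kind, in the IAO basis. Start with C8-C6 and N3-C6, the two ring bonds on C6. 25% into the stretch of the path in which the bonds change, the electronic energy at B3LYP-D3(BJ)/def2-SVP in the gas phase stands at 58.4 kcal/mol above the minimum at the reactant end of the path; C8-H5 is 2.13 Å long (bond order 0.00), C8-C6 is 2.34 Å long (0.63), C5-H5 is 1.11 Å long (0.91), N3-C6 is 1.48 Å long (1.12).

Where does the transition state lie? The transition state comes at 60% of the stretch of the path in which the bonds change. How high is that saddle? The climb comes out as a 97.5 kcal/mol barrier in electronic energy above the minimum at the reactant end of the path at ωB97M-V/def2-TZVP//B3LYP-D3(BJ)/def2-SVP in the gas phase. On the path itself it is a 97.1 kcal/mol barrier in electronic energy above the minimum at the reactant end of the path at B3LYP-D3(BJ)/def2-SVP in the gas phase. The blind forecast of 72.0 kcal/mol for the barrier in electronic energy above the minimum at the reactant end of the path at B3LYP-D3(BJ)/def2-SVP in the gas phase was 25.1 kcal/mol too low.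

How far have the bonds come at that point? The blind forecast that the transition state would be central holds: judged by how far the bond changes have come at the transition state, 50% on average (under 40% early, over 60% late), the transition state is central; the per cent of the stretch says where it lies on the way, which is another measure. For C6 against H5, at the transition state, C8-C6 is further along than C5-H5, and at the transition state, N3-C6 is further along than C8-H5.

Do the bonds change together or one after the other? The blind forecast that C8-C6 would change before C8-H5 along the path holds: along the path C8-H5 lags behind C8-C6. Along the path C5-H5 lags behind C8-C6. On C8, C8-C6 is half changed at 46% of the stretch of the path in which the bonds change, and C8-H5 is half changed at 66% of that stretch. The shape of the whole path comes next: the blind forecast that the path would run in two stages does not hold: the path runs in one stage.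

Now C8-H5 and C5-H5 again. 98% into the stretch of the path in which the bonds change, the electronic energy at B3LYP-D3(BJ)/def2-SVP in the gas phase stands at 37.4 kcal/mol above the minimum at the reactant end of the path; C8-H5 is 1.11 Å long (bond order 0.93), C8-C6 is 2.75 Å long (0.01), C5-H5 is 2.02 Å long (0.01), N3-C6 is 2.09 Å long (0.22). The point at 98% of that stretch is not the path's end: its energy stands 19.0 kcal/mol above the minimum at the product end of the path. The step as a whole comes with an 18.4 kcal/mol reaction energy in electronic energy between the minima at the two ends of the path at B3LYP-D3(BJ)/def2-SVP in the gas phase.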